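The bonds to be made in `[CH:1]#[N+:8][CH2-:9].CO[C:5]#[C:3]C>>CO[C:5]1=[C:3](C)[CH:1]=[N:8][CH2:9]1` are C1-C3 and C9-C5, and the drawing breaks none. As drawn, from left to right, this step is a 1,3-dipolar cycloaddition of a nitrile ylide to an alkyne. In the nitrile ylide `[CH:1]#[N+:8][CH2-:9]`, C1 carries one hydrogen and a triple bond to the positively charged nitrogen N8, and N8 also carries the methylene end C9, which holds the formal negative charge. The alkyne `CO[C:5]#[C:3]C` has a methoxy group on C5 and a methyl group on C3. C1-C3 joins the hydrogen-bearing end of the ylide to the methyl-bearing alkyne carbon, and C9-C5 joins its methylene end to the methoxy-bearing one. In the product `CO[C:5]1=[C:3](C)[CH:1]=[N:8][CH2:9]1`, a neutral five-membered ring, C3-C5 is a double bond, C1 is double-bonded to N8, and C9 is a ring methylene between N8 and C5. On geometries from B3LYP-D3(BJ)/def2-SVP throughout: electronic energies in the gas phase, with barriers from the complex of the two partners. The barrier of this step: 14.3 kcal/mol at M06-2X/def2-TZVP; 13.9 kcal/mol at ωB97M-V/def2-TZVP; the move, -0.4 kcal/mol. In its class, 42 steps computed alike, the same change comes to -0.2 kcal/mol in the median and to between -0.5 kcal/mol and +0.3 kcal/mol in eight of ten: this step lies inside that span. A small median move, -0.2 kcal/mol: the allowance is what to mind; for a next step of this class computed alike, add the class's median to its barrier at M06-2X/def2-TZVP and allow 0.5 kcal/mol either way for the barrier at ωB97M-V/def2-TZVP: eight of ten or more of the counted steps lay inside. Taken as it is, this step's barrier at M06-2X/def2-TZVP misses the one at ωB97M-V/def2-TZVP by 0.4 kcal/mol; with the median added the sum reads 14.1 kcal/mol and misses by 0.2 kcal/mol: within the allowance. This step is one of the 42 steps counted.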